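`C1CCC([C@@H:4]([CH:9]=[CH2:2])[S:1][C:5]#[N:8])C1`

The opening thought on seeing the structures is of one chain of six atoms, running from C2 through C9, C4, S1 and C5 to N8: `C1CCC([C@@H:4]([CH:9]=[CH2:2])[S:1][C:5]#[N:8])C1>>C1CCC(/[CH:4]=[CH:9]\[CH2:2][N:8]=[C:5]=[S:1])C1`.

As drawn, from left to right, this step is a [3,3]-sigmatropic rearrangement of an allylic cyanate or thiocyanate to an isocyanate or isothiocyanate. As drawn, N8-C2 forms as the new bond while S1-C4 breaks. C5-S1 and C4-C9 each rise to a double bond, C9-C2 drops to a single bond, and N8-C5 drops to a double bond. C4 carries the cyclopentyl ring, a ring of five carbons.

The forecaster reasoned that the cyclopentyl group would weaken the breaking carbon-sulfur bond by making C4 a secondary center, so that this bond should stretch more readily. It expected the group to favour the product by ending up on the new double bond, but it thought the same-side geometry of that alkene would take back part of the gain. The forecaster concluded that the secondary carbon should ease the barrier somewhat. The forecaster reasoned that sulfur and nitrogen as exchanging partners would leave the two bonds unequal in length at the transition state. It thought that the carbon-sulfur bond would start out long and would be strongly stretched, while the new carbon-nitrogen bond should still be incompletely formed. The forecaster judged that the bond orders should be roughly evenly exchanged, and it concluded that the transition state would be central.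

Energies here follow one convention: barriers are counted from the minimum at the reactant end of the path; unless something else is named they are given in free energy (low modes after Grimme, 1 atm), in the gas phase, at ωB97M-V/def2-TZVP//B3LYP-D3(BJ)/def2-SVP. The path has a single stage. Its saddle point has a single imaginary frequency of 250i cm-1. For the height of the climb, the calculation gives a barrier of 26.2 kcal/mol in free energy (low modes after Grimme, 1 atm) above the minimum at the reactant end of the path at ωB97M-V/def2-TZVP//B3LYP-D3(BJ)/def2-SVP in the gas phase. The blind forecast of 25.0 kcal/mol for the barrier in free energy (low modes after Grimme, 1 atm) above the minimum at the reactant end of the path at ωB97M-V/def2-TZVP//B3LYP-D3(BJ)/def2-SVP in the gas phase lies 1.2 kcal/mol under the calculated value and counts as a hit. For the step as a whole, the computed value is a reaction energy of -2.9 kcal/mol in free energy (low modes after Grimme, 1 atm) between the minima at the two ends of the path at ωB97M-V/def2-TZVP//B3LYP-D3(BJ)/def2-SVP in the gas phase.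

The geometry comes next. On the breaking side, the path starts from S1-C4 at 1.89 Å at the reactant end of the path, and the saddle point has S1-C4 at 2.68 Å at the transition state. The forecast of 2.50 Å for S1-C4 is 0.18 Å shorter than the calculated value. On the forming side, the path ends with N8-C2 at 1.44 Å at the product end of the path, and the optimised saddle point has N8-C2 at 2.17 Å at the transition state. The forecast of 2.05 Å for N8-C2 is 0.12 Å shorter than the calculated value and counts as a hit.

Charges are IAO charges and bond orders are Wiberg bond orders in the IAO basis, at B3LYP-D3(BJ)/def2-SVP. The two bonds that form and break stand at an N8-C2 bond order of 0.29 at the transition state and an S1-C4 bond order of 0.28. The sulfur and nitrogen side of the ring shows a C5-S1 bond order of 1.51 and an N8-C5 bond order of 2.41. The allyl side shows a C4-C9 bond order of 1.48 and a C9-C2 bond order of 1.46. On sulfur, the calculation sets S1 with a charge of 0.21 e at the reactant end of the path beside S1 with a charge of -0.04 e at the transition state. Nitrogen shows N8 with a charge of -0.24 e at the reactant end of the path beside N8 with a charge of -0.31 e at the transition state.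

How do the two bonds share the motion over the saddle point? N8-C2 makes up 75% of the stretching of the two forming and breaking bonds in the imaginary mode, and S1-C4 makes up 25% of the stretching of the two forming and breaking bonds in the imaginary mode. And how far have they come? N8-C2 has made 29% of its change in bond order at the transition state, and S1-C4 has made 69% of its change in bond order. S1-C4 is further along than N8-C2 at the transition state, with a synchronicity of 0.59 at the transition state. The two forming and breaking bonds have made 49% of their change in bond order on average at the transition state. The blind forecast that the transition state would be central holds: the saddle point is central.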